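Take `FC(F)(F)[C:7]#[N+:2][O-:9].c1coc([CH:8]=[O:6])n1>>FC(F)(F)[C:7]1=[N:2][O:9][C@@H:8](c2ncco2)[O:6]1`: C7-O6 forms, O9-C8 forms, C7-N2 drops to a double bond, and O6-C8 drops to a single bond.

The step drawn here, read from left to right, is a 1,3-dipolar cycloaddition of a nitrile oxide to a carbonyl group.

The nitrile oxide is `[O-:9][N+:2]#[C:7]C(F)(F)F`. A trifluoromethyl group sits on C7, C7 is triply bonded to N2, and N2 is bonded to O9. As drawn, N2 carries a formal positive charge and O9 a formal negative charge. The reacting part of this molecule is therefore a chain of three atoms, with C7 at one end and O9 at the other.

The carbonyl partner is `[O:6]=[CH:8]c1ncco1`, an aldehyde. Its carbonyl carbon C8 bears one hydrogen, the double-bonded O6 and an oxazole ring. The ring is attached through its carbon between the ring oxygen and the ring nitrogen. None of the bonds of that oxazole ring changes in this step.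

The two ends of the chain meet the two ends of the carbonyl group, and the pairing is crossed in a way worth checking on the drawing: the nitrile oxide carbon C7 bonds to the carbonyl oxygen O6, and the nitrile oxide oxygen O9 bonds to the carbonyl carbon C8.

New in the product is a five-membered ring of C7, N2, O9, C8 and O6, with two ring oxygens and one ring nitrogen. C7 now bears the trifluoromethyl group, N2 and O6. C8 bears its hydrogen, the oxazole ring, O6 and O9, and the drawing gives it one defined configuration. The formal charges on N2 and O9 are gone.

B3LYP-D3(BJ)/def2-SVP, gas phase, for energies, geometries and harmonic frequencies alike; in this class two molecules meet at the saddle point, and both barriers count from the separated molecules.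

Added here is the change in zero-point energy, the energy that a molecule's vibrations keep even at absolute zero.

The barrier goes from 11.3 kcal/mol in electronic energy to 11.8 kcal/mol with zero-point energy: by +0.5 kcal/mol.

Over 47 counted reactions of the class: a median of +1.0 kcal/mol, +0.7 kcal/mol to +1.7 kcal/mol for four in five.

Among these reactions a correction of +1.0 kcal/mol brought the electronic barrier to the one with zero-point energy, within a margin of 0.7 kcal/mol, in at least four cases in five.

For this reaction the sum is 12.3 kcal/mol, the computed barrier 11.8 kcal/mol: a gap of 0.5 kcal/mol, inside the margin.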